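Two groups stand at the reacting atoms of `CC(=O)O[C:2]([CH:9]=[CH2:1])=[CH2:5].NC(=O)[CH:8]=[CH2:6]>>CC(=O)O[C:2]1=[CH:9][CH2:1][CH2:6][C@@H:8](C(N)=O)[CH2:5]1`: an acetoxy group on C2 and a primary amide group on C8. The step drawn here, read from left to right, is a Diels-Alder reaction.

The diene, `CC(=O)O[C:2]([CH:9]=[CH2:1])=[CH2:5]`, is a chain of four carbons in the order C1, C9, C2, C5, with double bonds at C1-C9 and C2-C5 and a single bond at C9-C2. Its two ends, C1 and C5, are methylene groups. C9 carries one hydrogen. C2 carries no hydrogen, and its acetoxy group is attached through the ester oxygen. The acetyl part of that group takes no part in the bond changes. The partner, `NC(=O)[CH:8]=[CH2:6]`, is acrylamide: C6 is a methylene end with a double bond to C8, and C8 carries one hydrogen and the amide carbonyl carbon.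

Two bonds form. The new bond C1-C6 joins the two methylene ends that lie away from the substituents, and the new bond C5-C8 joins the methylene end next to C2 to the carbon that bears the amide group. C1-C9, C2-C5 and C6-C8 each drop to a single bond, and C9-C2 rises to a double bond. The product, `CC(=O)O[C:2]1=[CH:9][CH2:1][CH2:6][C@@H:8](C(N)=O)[CH2:5]1`, is a cyclohexene with a ring of six carbons. The acetoxy group now sits on a carbon of the ring double bond, C5 is the one methylene group between C2 and C8, and C8 is a stereocentre drawn with one configuration. The transition state is endo, with the amide carbonyl group s-cis to the C6-C8 double bond, and its reacting atoms form a ring of six atoms.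

Both barriers are electronic energies in the gas phase, counted from the separated molecules, on geometries from B3LYP-D3(BJ)/def2-SVP. 8.1 kcal/mol at B3LYP-D3(BJ)/def2-SVP, 15.6 kcal/mol at ωB97M-V/def2-TZVP: this step's barrier moves by +7.5 kcal/mol between the two. Of its class 3,831 steps are computed alike: for them that move has a median of +6.7 kcal/mol, and eight of ten lie between +4.2 kcal/mol and +8.0 kcal/mol: this step lies inside that span. A next step of this class computed alike: its barrier at B3LYP-D3(BJ)/def2-SVP plus the class's median, give or take 2.5 kcal/mol, is what to expect at ωB97M-V/def2-TZVP: it held in eight of ten or more of these steps. This step's own sum, 14.8 kcal/mol, misses its barrier at ωB97M-V/def2-TZVP by 0.8 kcal/mol: within the allowance.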